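Begin with what sits on the reacting atoms. In the azide `COc1ccc([N:6]=[N+:5]=[N-:3])cc1` the nitrogen N6 carries the ring with the methoxy group, N5 is the middle nitrogen, and N3 is the open end. In the three-membered ring `C[C:2]1=[CH:4]C1` the double bond joins C2, which bears a methyl group, and C4, which bears one hydrogen.

Which bonds does each path make? On the methyl-bearing carbon at substituted nitrogen path, N6-C2 forms and N3-C4 forms, giving `COc1ccc([N:6]2[N:5]=[N:3][C@H:4]3C[C@:2]32C)cc1`. On the methyl-bearing carbon at terminal nitrogen path, N6-C4 forms and N3-C2 forms, giving `COc1ccc(N2N=N[C@]3(C)C[C@H]23)cc1`. In both, the reacting atoms form a ring of five atoms at the transition state.

What would one expect from the structures alone? The forecaster mistook N3 for the donating end of the azide and N6 for the accepting end, whereas in an azide the substituted nitrogen is the donating end and the terminal nitrogen the accepting one. It reasoned that the methyl group would push electron density from C2 toward C4, so that, on that view of the azide, C4 should pair best with N6 and C2 with N3. The forecaster thought that the aryl group on N6 would meet the methyl group if N6 approached C2, whereas it should find only a hydrogen at C4. The forecaster expected that both effects would be dampened and that the terminal nitrogen path would have a clear preference. For the energies, the level is ωB97M-V/def2-TZVP//B3LYP-D3(BJ)/def2-SVP in the gas phase and the energies are given in electronic energy, unless something else is named; a barrier is counted from the separated molecules. On the order of the two barriers, the blind forecast that the methyl-bearing carbon at terminal nitrogen path would have the lower barrier does not hold: the barrier in electronic energy above the separated molecules at ωB97M-V/def2-TZVP//B3LYP-D3(BJ)/def2-SVP in the gas phase on the methyl-bearing carbon at terminal nitrogen path, 15.7 kcal/mol, is higher than that on the methyl-bearing carbon at substituted nitrogen path, 14.4 kcal/mol. The blind forecast of 2.5 kcal/mol for the gap by which the methyl-bearing carbon at terminal nitrogen path would lie below the other, both barriers taken in electronic energy above the separated molecules at ωB97M-V/def2-TZVP//B3LYP-D3(BJ)/def2-SVP in the gas phase, came out 3.8 kcal/mol too large.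

How do the two barriers stand from the common zero? In the calculation, the barrier in electronic energy above the separated molecules at ωB97M-V/def2-TZVP//B3LYP-D3(BJ)/def2-SVP in the gas phase of the methyl-bearing carbon at terminal nitrogen path lies 1.3 kcal/mol above that of the methyl-bearing carbon at substituted nitrogen path. Accordingly, the methyl-bearing carbon at substituted nitrogen path is favoured over the methyl-bearing carbon at terminal nitrogen path, of the paths computed.

How far have the new bonds come at each saddle point? Here by bond order is meant the Wiberg bond order in the IAO basis, by charge the IAO charge, at B3LYP-D3(BJ)/def2-SVP. On the one path, N6-C2 stands at 23% of its change in bond order at the transition state of the methyl-bearing carbon at substituted nitrogen path, and N3-C4 stands at 28% of its change in bond order. On the other path, N6-C4 stands at 24% of its change in bond order at the transition state of the methyl-bearing carbon at terminal nitrogen path, and N3-C2 stands at 25% of its change in bond order. The computed bond orders say that at the transition state of the methyl-bearing carbon at terminal nitrogen path, N3-C2 and N6-C4 are about equally far along. As for the place of the saddle points, the transition state is early in both paths.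

Where does the charge sit on the two ends of the azide? For the aryl-bearing nitrogen, the charge on N6 at the transition state of the methyl-bearing carbon at terminal nitrogen path, -0.18 e, is more positive than that at the transition state of the methyl-bearing carbon at substituted nitrogen path, -0.21 e. For the open end, the charge on N3 at the transition state of the methyl-bearing carbon at substituted nitrogen path, -0.14 e, and that at the transition state of the methyl-bearing carbon at terminal nitrogen path, -0.16 e, are about the same.

What do the two products look like in energy? The optimised structures show that the reaction energy in electronic energy between the separate, relaxed molecules of the two sides at ωB97M-V/def2-TZVP//B3LYP-D3(BJ)/def2-SVP in the gas phase on the methyl-bearing carbon at substituted nitrogen path, -54.1 kcal/mol, is higher than that on the methyl-bearing carbon at terminal nitrogen path, -55.2 kcal/mol.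

What remains of the comparison at the level of the geometries themselves? There the barrier in electronic energy above the separated molecules at B3LYP-D3(BJ)/def2-SVP in the gas phase on the methyl-bearing carbon at substituted nitrogen path, 9.1 kcal/mol, is lower than that on the methyl-bearing carbon at terminal nitrogen path, 10.4 kcal/mol.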